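Let us put the reaction on the board: `C[C:9]([CH:7]=[CH2:2])=[CH2:4].C/[N:8]=[CH:5]/C1OCCO1>>C[C:9]1=[CH:7][CH2:2][C@H:5](C2OCCO2)[N:8](C)[CH2:4]1`. C9 carries a methyl group and stands between C7 and C4, while C2 and C4 are the methylene ends of the diene `[CH2:2]=[CH:7][C:9](=[CH2:4])C`. Its partner is the imine `C/[N:8]=[CH:5]/C1OCCO1`, in which N8 bears a methyl group and C5 bears a hydrogen and the cyclic acetal group. Two bonds form, C2-C5 and C4-N8. C7-C9 rises to a double bond, while C2-C7, C9-C4 and C5-N8 each drop to a single bond. As drawn, from left to right, this step is a hetero-Diels-Alder reaction of a diene with a heterodienophile.

How high should this climb be? The forecaster reasoned that the neutral imine is only weakly activated. It argued that no carbonyl or acid stands ready to lower the antibonding orbital of the carbon-nitrogen double bond. It expected a barrier above that of an activated partner. For the energy released, the forecaster thought that giving up a carbon-nitrogen pi bond should make the step less downhill than an all-carbon case. It still expected a clearly exothermic step.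

Before any height goes on the board, note that what follows is electronic energy at ωB97M-V/def2-TZVP on geometries from B3LYP-D3(BJ)/def2-SVP in the gas phase, with each barrier counted from the separated molecules, wherever nothing else is named. The calculation finds a 22.8 kcal/mol barrier in electronic energy above the separated molecules at ωB97M-V/def2-TZVP//B3LYP-D3(BJ)/def2-SVP in the gas phase. On the height of this climb, the blind forecast of 29.0 kcal/mol for the barrier in electronic energy above the separated molecules at ωB97M-V/def2-TZVP//B3LYP-D3(BJ)/def2-SVP in the gas phase proved 6.2 kcal/mol too high.

Now we walk through the kinds of energy. Next in line stands a 25.1 kcal/mol barrier in electronic energy with zero-point energy above the separated molecules at ωB97M-V/def2-TZVP//B3LYP-D3(BJ)/def2-SVP in the gas phase. The enthalpy of activation is the heat content of the saddle point minus that of the starting molecules, with vibrational, rotational and translational energy included. For enthalpy we write down a 24.1 kcal/mol barrier in enthalpy above the separated molecules at ωB97M-V/def2-TZVP//B3LYP-D3(BJ)/def2-SVP in the gas phase. Free energy brings a 39.1 kcal/mol barrier in free energy (harmonic, 1 atm) above the separated molecules at ωB97M-V/def2-TZVP//B3LYP-D3(BJ)/def2-SVP in the gas phase. With the low modes treated after Grimme, we have a 39.3 kcal/mol barrier in free energy (low modes after Grimme, 1 atm) above the separated molecules at ωB97M-V/def2-TZVP//B3LYP-D3(BJ)/def2-SVP in the gas phase. Changing the standard state gives a 37.2 kcal/mol barrier in free energy (harmonic, 1 M) above the separated molecules at ωB97M-V/def2-TZVP//B3LYP-D3(BJ)/def2-SVP in the gas phase. Both changes at once give a 37.4 kcal/mol barrier in free energy (low modes after Grimme, 1 M) above the separated molecules at ωB97M-V/def2-TZVP//B3LYP-D3(BJ)/def2-SVP in the gas phase.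

Where does the count start? We move the zero and read a 23.2 kcal/mol barrier in electronic energy above the complex of the two partners at ωB97M-V/def2-TZVP//B3LYP-D3(BJ)/def2-SVP in the gas phase. In free energy that zero carries a 28.2 kcal/mol barrier in free energy (harmonic, 1 M) above the complex of the two partners at ωB97M-V/def2-TZVP//B3LYP-D3(BJ)/def2-SVP in the gas phase. With the low modes after Grimme, it carries a 26.9 kcal/mol barrier in free energy (low modes after Grimme, 1 M) above the complex of the two partners at ωB97M-V/def2-TZVP//B3LYP-D3(BJ)/def2-SVP in the gas phase. At the geometry level, counted from the complex of the two partners the barrier in electronic energy at B3LYP-D3(BJ)/def2-SVP in the gas phase is 3.1 kcal/mol higher than counted from the separated molecules. One caution: in a basis of this size each partner borrows the other's basis functions once the two are close, which lowers the complex and the transition state by a few kcal/mol against the separated molecules (basis-set superposition).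

Now to where the step leads. The path delivers a reaction energy of -32.2 kcal/mol in electronic energy between the minima at the two ends of the path at ωB97M-V/def2-TZVP//B3LYP-D3(BJ)/def2-SVP in the gas phase. We also note a reaction energy of -31.4 kcal/mol in electronic energy between the minima at the two ends of the path at B3LYP-D3(BJ)/def2-SVP in the gas phase. The separate molecules give a reaction energy of -35.1 kcal/mol in electronic energy between the separate, relaxed molecules of the two sides at ωB97M-V/def2-TZVP//B3LYP-D3(BJ)/def2-SVP in the gas phase. The blind forecast of -27.0 kcal/mol for the reaction energy in electronic energy between the separate, relaxed molecules of the two sides at ωB97M-V/def2-TZVP//B3LYP-D3(BJ)/def2-SVP in the gas phase proved 8.1 kcal/mol too high.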